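The diene `[CH2:9]=[CH:4][C:2](=[CH2:7])Br` carries a bromine atom on C2, one of its two inner carbons. C4, the other inner carbon, bears only hydrogen, and the chain ends in the methylene carbons C7 and C9. In the quinone `O=C1C=CC(=O)[C:3](F)=[CH:8]1` the reacting double bond is C8-C3. C3 carries the fluorine atom, C8 a hydrogen, and each of them stands next to a carbonyl group of the ring.

Which bonds have to change to reach `O=C1C=CC(=O)[C@@:3]2(F)[CH2:7][C:2](Br)=[CH:4][CH2:9][C@@H:8]12`? C9-C8 forms and C7-C3 forms, so a new ring of six carbon atoms is joined to the quinone ring. C9-C4 drops to a single bond, C2-C7 drops to a single bond, and C8-C3 drops to a single bond. C4-C2 rises to a double bond, and the bromine atom stays on C2.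

What shape does the saddle point have? There the reacting atoms form a ring of six atoms, and the approach is endo.

How high is the barrier, and how does the number depend on the level that is named with it? A convention comes before any number: the level is B3LYP-D3(BJ)/def2-SVP in the gas phase and the energies are given in electronic energy, unless something else is named; a barrier is counted from the separated molecules.

On its own geometries this level gives an 8.4 kcal/mol barrier in electronic energy above the separated molecules at B3LYP-D3(BJ)/def2-SVP in the gas phase. The product side is reached with a reaction energy of -44.8 kcal/mol in electronic energy between the separate, relaxed molecules of the two sides at B3LYP-D3(BJ)/def2-SVP in the gas phase.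

What do single points on these same optimised structures give? The nearest name is taken to begin with, and the calculation finds a 21.1 kcal/mol barrier in electronic energy above the separated molecules at B3LYP/6-31G(d)//B3LYP-D3(BJ)/def2-SVP in the gas phase. As for the shift, going from B3LYP-D3(BJ)/def2-SVP to B3LYP/6-31G(d)//B3LYP-D3(BJ)/def2-SVP, in electronic energy in the gas phase, raises the barrier, counted from the separated molecules, by 12.7 kcal/mol.

Next in the small basis set comes a 12.7 kcal/mol barrier in electronic energy above the separated molecules at ωB97X-D/def2-SVP//B3LYP-D3(BJ)/def2-SVP in the gas phase. Against the geometry's own level, going from B3LYP-D3(BJ)/def2-SVP to ωB97X-D/def2-SVP//B3LYP-D3(BJ)/def2-SVP, in electronic energy in the gas phase, raises the barrier, counted from the separated molecules, by 4.3 kcal/mol.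

Three levels remain. One of them yields a 9.9 kcal/mol barrier in electronic energy above the separated molecules at PBE0-D3(BJ)/def2-TZVP//B3LYP-D3(BJ)/def2-SVP in the gas phase, and going from B3LYP-D3(BJ)/def2-SVP to PBE0-D3(BJ)/def2-TZVP//B3LYP-D3(BJ)/def2-SVP, in electronic energy in the gas phase, raises the barrier, counted from the separated molecules, by 1.5 kcal/mol.

The next single point returns a 14.8 kcal/mol barrier in electronic energy above the separated molecules at M06-2X/def2-TZVP//B3LYP-D3(BJ)/def2-SVP in the gas phase, and going from B3LYP-D3(BJ)/def2-SVP to M06-2X/def2-TZVP//B3LYP-D3(BJ)/def2-SVP, in electronic energy in the gas phase, raises the barrier, counted from the separated molecules, by 6.4 kcal/mol.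

For the remaining level the computed value is a 15.3 kcal/mol barrier in electronic energy above the separated molecules at ωB97M-V/def2-TZVP//B3LYP-D3(BJ)/def2-SVP in the gas phase, and going from B3LYP-D3(BJ)/def2-SVP to ωB97M-V/def2-TZVP//B3LYP-D3(BJ)/def2-SVP, in electronic energy in the gas phase, raises the barrier, counted from the separated molecules, by 6.9 kcal/mol.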